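Let's begin with what you can read off the drawing. Here is the reaction: `O=[C:3]=[CH:7]Cl.CCOC[CH:5]=[O:4]>>CCOC[C@@H:5]1[C@H:7](Cl)[C:3](=O)[O:4]1`. Take the left-hand partner. C3 is the central carbon of a ketene, with one double bond to its own oxygen and another to C7. C7 holds one hydrogen and the chlorine, so the chlorine stands directly on a reacting atom. Now the right-hand partner. C5 is an aldehyde carbon, double-bonded to O4, and it holds one hydrogen and a methylene group. That methylene links C5 to the ether oxygen, and the ether oxygen carries the ethyl group.

What does the right-hand side of the reaction ask of these atoms? The product as drawn has a four-membered ring of three carbons and one oxygen. Which atoms make up that ring? They are C3, C7, C5 and O4. Which new bonds does that take? Two: C7-C5 forms, joining the chlorine-bearing carbon to the aldehyde carbon, and C3-O4 forms, joining the central ketene carbon to the aldehyde oxygen. And the double bonds? C7-C3 drops to a single bond, and C5-O4 drops to a single bond. C3 keeps the double bond to its own oxygen, and it is bonded to the ring oxygen O4, so the product is a lactone. The chlorine stays on C7, and the ethoxymethyl group stays on C5. Every atom of both partners ends up in the product, so this step is an addition.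

How high is the barrier to this ring closure, then?

No structure was relaxed in a solvent: each number there rests on single points at the gas-phase geometries and is set against the gas phase; energies are electronic, at B3LYP-D3(BJ)/def2-SVP, the barrier counted from the complex of the two partners; 0.5 kcal/mol or less counts as about the same. For this step the calculation finds a barrier of 19.0 kcal/mol in the gas phase. The conductor-like model lowers the barrier by 0.9 kcal/mol in acetonitrile and lowers it by 0.4 kcal/mol in toluene: the second counts as about the same as in the gas phase. SMD lowers the barrier by 1.5 kcal/mol in acetonitrile and lowers it by 0.9 kcal/mol in toluene. Between the conductor-like model and SMD the barrier differs most for acetonitrile: by 0.6 kcal/mol, SMD's being the lower. Charges are IAO charges. The labelled atoms are C3, the central ketene carbon, C7, the carbon bearing the chlorine, C5, the aldehyde carbon, and O4, the aldehyde oxygen; C7-C5 and C3-O4 form, while C7-C3 and C5-O4 each drop to a single bond. Signs aside, the labelled atoms bear about as much charge at the transition state as at the reactant end of the path: within 0.10 e. In every 100 of the 8,461 steps computed alike whose labelled atoms bear about as much charge, signs aside, at the transition state, within 0.10 e, acetonitrile in the conductor-like model lowers the barrier in 54, raises it in 13 and leaves it about the same in 33: this step belongs to the 54 with the lower barrier; in SMD acetonitrile lowers this step's barrier.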